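Student: When somebody quotes the barrier of this rearrangement, which number do they mean?

Tutor: Let us begin with the molecule, `F[C@H:9]([O:8][CH:6]=[CH2:7])[CH:4]=[CH2:2]`. C9 bears a fluorine, the ether oxygen O8 and a vinyl group, C4 and C2. On the other side of O8 sits a second vinyl group, C6 and C7. The product is `F/[CH:9]=[CH:4]\[CH2:2][CH2:7][CH:6]=[O:8]`. To get there, C7-C2 forms and O8-C9 breaks. C6-O8 rises to a double bond, which gives the aldehyde, and C9-C4 rises to a double bond, which gives the fluoroalkene. C7-C6 drops to a single bond, and C4-C2 drops to a single bond. The reacting atoms form a ring of six atoms at the transition state, and its shape is a chair.

What would one expect from the drawing alone? A forecaster reasoned that the making of a strong carbonyl group should drive the reaction toward the product. It reasoned further that fluorine and oxygen on the same carbon would stabilise the reactant through donation from an oxygen lone pair into the antibonding orbital of the carbon-fluorine bond. The forecaster thought that this help would be lost as the carbon-oxygen bond stretches, and that fluorine on the new alkene would give back a smaller amount. The barrier was therefore expected to stand above that of the unsubstituted parent, and the energy released was expected to be trimmed. The forecaster judged that the fluorine would cost this chair something, and that the route should remain viable.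

Now a convention is needed: the level is ωB97M-V/def2-TZVP//B3LYP-D3(BJ)/def2-SVP in the gas phase and the energies are given in electronic energy, unless something else is named; a barrier is counted from the reactant at its lowest located minimum. For this saddle point the calculation gives a barrier in electronic energy above the reactant at its lowest located minimum at ωB97M-V/def2-TZVP//B3LYP-D3(BJ)/def2-SVP in the gas phase that comes to 35.3 kcal/mol. On the height of the climb, the blind forecast of 32.0 kcal/mol for the barrier in electronic energy above the reactant at its lowest located minimum at ωB97M-V/def2-TZVP//B3LYP-D3(BJ)/def2-SVP in the gas phase was 3.3 kcal/mol too low. Between the two sides there is a reaction energy in electronic energy between the separate, relaxed molecules of the two sides at ωB97M-V/def2-TZVP//B3LYP-D3(BJ)/def2-SVP in the gas phase that comes to -13.6 kcal/mol. The blind forecast of -14.0 kcal/mol for the reaction energy in electronic energy between the separate, relaxed molecules of the two sides at ωB97M-V/def2-TZVP//B3LYP-D3(BJ)/def2-SVP in the gas phase was 0.4 kcal/mol too low, which counts as a hit.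

That is one answer to your question, and the same saddle point has others. Keeping the structures fixed and changing the method, on the geometries optimised at B3LYP-D3(BJ)/def2-SVP, the saddle point's and those of the minima on both sides, the barrier in electronic energy above the reactant at its lowest located minimum in the gas phase comes to 29.8 kcal/mol at B3LYP-D3(BJ)/def2-SVP, 29.0 kcal/mol at B3LYP-D3(BJ)/def2-TZVP, 34.9 kcal/mol at M06-2X/6-31G(d), 31.0 kcal/mol at PBE0-D3(BJ)/def2-TZVP and 35.3 kcal/mol at ωB97M-V/def2-TZVP. Each can be set against the method of the geometry. With the bigger basis set, in electronic energy in the gas phase, the change from B3LYP-D3(BJ)/def2-SVP to B3LYP-D3(BJ)/def2-TZVP//B3LYP-D3(BJ)/def2-SVP moves the barrier, counted from the reactant at its lowest located minimum, by 0.8 kcal/mol, which counts as about the same. For the next functional, in electronic energy in the gas phase, the change from B3LYP-D3(BJ)/def2-SVP to PBE0-D3(BJ)/def2-TZVP//B3LYP-D3(BJ)/def2-SVP raises the barrier, counted from the reactant at its lowest located minimum, by 1.2 kcal/mol. Then, in electronic energy in the gas phase, the change from B3LYP-D3(BJ)/def2-SVP to M06-2X/6-31G(d)//B3LYP-D3(BJ)/def2-SVP raises the barrier, counted from the reactant at its lowest located minimum, by 5.1 kcal/mol.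

The surroundings remain. Going from the gas phase to a conductor-like polarizable continuum model of toluene at B3LYP-D3(BJ)/def2-SVP, in electronic energy, moves the barrier, counted from the reactant at its lowest located minimum, by 0.5 kcal/mol, which counts as about the same. With the other model of that solvent, going from the gas phase to the SMD (solvation model based on density) continuum model of toluene at B3LYP-D3(BJ)/def2-SVP, in electronic energy, moves the barrier, counted from the reactant at its lowest located minimum, by 0.8 kcal/mol, which counts as about the same. Finally, going from the gas phase to a conductor-like polarizable continuum model of acetonitrile at B3LYP-D3(BJ)/def2-SVP, in electronic energy, moves the barrier, counted from the reactant at its lowest located minimum, by 0.9 kcal/mol, which counts as about the same.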